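What sits where, from the drawing: `O=C(N(c1[c:4]ccc(c1F)F)C[CH:7]=[CH2:5])N[C@H](C)c1ccccc1>>Fc1cc[c:4]2c(N(C[C@H:7]2[CH2:5])C(N[C@@H](c2ccccc2)C)=O)c1F`. C4 is the radical carbon of the fluorinated aryl ring; its ring neighbour on one side bears the nitrogen, and the two fluorines stand on the next two carbons round the ring. That nitrogen also carries the allyl group, whose methylene links it to C7, the inner alkene carbon, with C5 as the terminal methylene. The third substituent on nitrogen is a carbonyl group, and behind it comes a second nitrogen holding the phenylethyl group. What happens here is a closure of a five-membered ring by an aryl radical at an allyl group.

The bond C7-C4 forms, and nothing is drawn as breaking. C5-C7 falls to a single bond. In the product C5 is the radical carbon.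

How long is the forming bond at the transition state, and how much has the alkene bond changed there? The computed structure has C7-C4 at 2.30 Å at the transition state, beside C5-C7 of length 1.35 Å in the transition state. For comparison, the drawn double bond has C5-C7 at 1.33 Å at the reactant end. Both bonds then appear as C7-C4 at 1.52 Å at the path's end and C5-C7 at 1.48 Å at the end of the path.

How high does the barrier lie, and where does the step finish in energy? A note for the energies: the scale is gas-phase electronic energy, from the starting minimum. OrbMol v2 (a neural network potential) provided both energies and geometries. This step has a 2.4 kcal/mol barrier. Its balance is a -34.7 kcal/mol reaction energy, from the first minimum to the last. The path began from one starting conformer. The potential approximates ωB97M-V in def2-TZVPD.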